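Let us put the step on the board: `OC(c1c(=O)c2cc(c(-c3o[c:8]([cH:4]c3)C)cc2n(CC)c1)F)=O.F[C:5](F)F>>F[C:5](F)(F)[C@H:4]1[C:8](OC(=C1)c1c(cc2c(=O)c(cn(c2c1)CC)C(=O)O)F)C`. We begin with what sits on the reacting atoms. C4 is a ring carbon of the substrate that carries one hydrogen. Its neighbour C8 carries a methyl group and is bonded to the ring oxygen. C5 is the carbon of the trifluoromethyl radical, with its three fluorines. The ring itself has five members, four carbons and one oxygen. The other carbon beside that oxygen carries a fused two-ring system, which has a fluorine on the neighbouring carbon, an ethyl group on nitrogen, a ketone and a carboxylic acid. Now the bonds. C4-C5 forms, and no bond breaks as drawn. C4-C8 falls to a single bond, and in the product C8 carries the unpaired electron, next to its methyl group and the ring oxygen. As drawn, the step is an attack of a small carbon radical at a ring carbon of a five-membered aromatic ring. We put two questions to the saddle point. How far apart do C4 and C5 stand there? And how far has C4-C8 gone from the ring bond of the reactant toward the single bond of the product? The calculation shows C4-C5 measuring 2.16 Å at the saddle point and C4-C8 at 1.38 Å at the saddle. Beside it we set C4-C8 at 1.35 Å at the reactant end of the path and C4-C8 at 1.50 Å at the product end of the path. The new bond in the product comes to C4-C5 at 1.53 Å at the product end. Then come the energies: how high is the climb, and where does the step come out? For the answer, the scale is gas-phase electronic energy, from the separate molecules. OrbMol v2 (a neural network potential) gave the energies and geometries. The climb comes out as a barrier of 4.2 kcal/mol. Between the two sides the calculation places a reaction energy of -21.5 kcal/mol between the isolated, relaxed molecules of the two sides. The path began from one starting conformer. The potential imitates ωB97M-V in def2-TZVPD. A shift fitted to DFT on like steps raised the energy of the separated reactants by four tenths of a kcal/mol.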